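On seeing `C[NH:6][C:3](=O)NC[CH:9]=[O:5]>>C[NH:6][CH:9]1CN[C:3](=O)[O:5]1`, the forecaster thought of one concerted swap inside the molecule: N6 would move from C3 to C9 while O5 would close onto C3.

The drawing itself is plain enough. A urea carries a methylamino group on one side and, on the other, a short chain that ends in an aldehyde. The product is a five-membered ring with the methylamino group on the ring carbon next to the ring oxygen. Bond by bond, C3-N6 breaks, C9-N6 and C3-O5 form, and C9-O5 drops to a single bond.

The forecaster pictured a four-centred arrangement of C3, N6, C9 and O5, laid across the aldehyde double bond and the urea carbon-nitrogen bond. It reasoned that such an exchange would be costly, because overlap in the plane of the four atoms should be poor. The lone pair of N6 would be pulled away from C3 just as C3 had to accept a new oxygen. The aldehyde group should also have to bend out of its plane to take the nitrogen. The forecaster judged that the urea would resist losing N6. It argued that nothing in the tether would be a good nucleophile or leaving group, with no proton shuttle at hand. The forecaster concluded that these costs would all land on the barrier, and it put a figure on that barrier.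

Then came the shape of the crossing. The forecaster assumed that one bond breaking and two forming would go in one synchronous motion. Nothing exothermic would drive an early crossing, so the transition state should sit about midway. The forecaster concluded that it would be central. C3-N6 should be well stretched yet still clearly bonded. C9-N6 should be partly made and somewhat shorter than the breaking bond, since attack of the nitrogen on the aldehyde carbon was thought to lead the motion.

What does the calculation make of all this? Energies are given in electronic energy at ωB97M-V/def2-TZVP//B3LYP-D3(BJ)/def2-SVP in the gas phase, unless something else is named, and a barrier is counted from the minimum at the reactant end of the path. The climb comes out as a barrier of 39.3 kcal/mol in electronic energy above the minimum at the reactant end of the path at ωB97M-V/def2-TZVP//B3LYP-D3(BJ)/def2-SVP in the gas phase. The blind forecast of 44.0 kcal/mol for the barrier in electronic energy above the minimum at the reactant end of the path at ωB97M-V/def2-TZVP//B3LYP-D3(BJ)/def2-SVP in the gas phase came out 4.7 kcal/mol too high. The step as a whole has a -12.3 kcal/mol reaction energy in electronic energy between the minima at the two ends of the path at ωB97M-V/def2-TZVP//B3LYP-D3(BJ)/def2-SVP in the gas phase. At this level the step is more exothermic than the forecaster supposed. The structure at the top of the climb carries a single imaginary frequency of 360i cm-1, and the path runs in one stage.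

Next, the distances, which a chemist can picture straight away. The optimised structure has a C9-N6 distance of 1.52 Å at the transition state. The forecast of 1.85 Å for C9-N6 came out 0.33 Å too long. The path finishes with a C9-N6 distance of 1.42 Å at the product end of the path. The bond that has to go begins at a C3-N6 distance of 1.38 Å at the reactant end of the path and stands at a C3-N6 distance of 1.79 Å at the transition state. The forecast of 1.98 Å for C3-N6 came out 0.19 Å too long. On the oxygen side the structure shows a C3-O5 distance of 1.92 Å, and the path finishes with a C3-O5 distance of 1.36 Å at the product end of the path.

Distances tell only part of the story, and bond orders and charges fill in the rest. The bond orders are of Wiberg's kind, in the IAO basis and the charges are IAO charges, at B3LYP-D3(BJ)/def2-SVP. The computed structure has a bond order of 0.86 for C9-N6 at the transition state, a bond order of 0.38 for C3-O5 and a bond order of 0.52 for C3-N6. The old aldehyde bond keeps a bond order of 1.14 for C9-O5. The oxygen starts with -0.35 e on O5 at the reactant end of the path and reaches -0.60 e on O5 at the transition state. The migrating nitrogen starts with -0.36 e on N6 at the reactant end of the path and reaches -0.23 e on N6 at the transition state. Of the stretching of the three forming and breaking bonds in the imaginary mode, C3-O5 makes up 62%. C9-N6 has made 79% of its change in bond order at the transition state, and C3-O5 has made 36% of its change in bond order. For the bond that breaks, C3-N6 has made 54% of its change in bond order. The motion is less synchronous than the forecaster assumed, with C9-N6 well ahead of C3-O5. On average the three forming and breaking bonds stand at 57% of their change in bond order. On the overall look of the crossing, the blind forecast that the transition state would be central holds: this is a central transition state.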